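Groups at the reacting atoms, read straight off the drawing: `C=C[N:8]=[N+:5]=[N-:1].CCC(=O)/[CH:3]=[CH:7]/C>>C=C[N:8]1[N:5]=[N:1][C@H:3](C(=O)CC)[C@H:7]1C`. N8 carries a vinyl group. Its neighbour N5 sits between N8 and N1 and holds the formal plus charge, and N1, at the end of the chain, holds the formal minus charge and has N5 as its only neighbour. This molecule is a vinyl azide, with three nitrogens in a row. The other molecule is an open-chain enone, and its alkene carbons are C3 and C7. C3 carries the carbonyl group, which has an ethyl group on its far side. C7 carries a methyl group, and each alkene carbon has one hydrogen. Now the changes. The two molecules join through two new bonds: N8-C7 forms and N1-C3 forms. N8-N5 drops to a single bond, and C7-C3 drops to a single bond. No bond breaks outright. What is new in the product is a ring of five atoms, N8, N5, N1, C3 and C7, with no formal charges left and a stereocentre at each of C3 and C7.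
The numbers of 48 reactions of our own computing, each, as drawn, a 1,3-dipolar cycloaddition of an azide to an alkene, stand together on a card (a summary in numbers, counted over reactions of one class) of this reaction's class; they all pair an azide with an (E)-1,2-disubstituted alkene. The level is ωB97M-V/def2-TZVP//B3LYP-D3(BJ)/def2-SVP in the gas phase, the energies are electronic, and a barrier counts from the separated molecules. 16.8 kcal/mol is the card's median barrier, and 12.6 kcal/mol to 20.8 kcal/mol holds eight of ten of its barriers. For a member left out, the estimate by the others' median lies 2.6 kcal/mol from its calculated barrier on the mean; it comes within two kcal/mol for 46% of the members. Estimated from the other members alone, this reaction's barrier is 16.8 kcal/mol. The barrier that the calculation finds for this reaction is 16.9 kcal/mol. Of the card's barriers eight in ten fill a range, and this one lies inside it. The estimate missed by 0.1 kcal/mol, too low; that is smaller than the card's mean error of 2.6 kcal/mol. At the saddle point, the card has N8-C7 between 2.03 Å and 2.16 Å in eight of ten reactions and estimates 2.08 Å; calculated: 2.09 Å; the card has N1-C3 between 2.05 Å and 2.26 Å in eight of ten reactions and estimates 2.14 Å; calculated: 2.23 Å. N1-C3 is the longer of the two forming bonds in the card's estimate and in the calculation alike.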